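At the reactant end of the path, before any bond has started to change, the molecule is `COC(OC)[C:4]1=[CH:6][CH2:8]C[CH2:5]1`, a cyclopentene with a dimethoxymethyl group on one carbon of its double bond. The whole step as drawn is `COC(OC)[C:4]1=[CH:6][CH2:8]C[CH2:5]1>>COC(OC)[C:4]1=[CH:5]C[CH:8]=[CH:6]1.[H][H]`. The step drawn here, read from left to right, is a loss of dihydrogen from a five-membered ring (a 1,4-elimination across the ring).

Read atom by atom, the ring of the reactant runs from C4 through C6 and C8 to an unlabelled methylene carbon, then through C5 and back to C4. C4 and C6 share the double bond of the reactant. C4 carries no hydrogen; its substituent is the dimethoxymethyl group, a carbon bearing one hydrogen and two methoxy groups. C6 carries one hydrogen and no other group. C8 and C5 are both methylene carbons, and they flank the unlabelled methylene carbon, one on each side. The two carbons that give up hydrogen differ in their neighbours: C5 is bonded directly to the substituted C4, whereas C8 is bonded to C6, which bears hydrogen alone. Of the two hydrogens on C8, the one named H8 departs; of the two on C5, the one named H5 departs. The other hydrogen on each of these carbons remains in the product.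

Two bonds break: H8-C8 breaks and C5-H5 breaks. One bond forms: H8-H5 is the new bond, and it joins the two departing hydrogens into the dihydrogen molecule, `[H][H]`. Within the ring, three carbon-carbon bonds along the chain of C5, C4, C6 and C8 change their order: C8-C6 rises to a double bond, C4-C5 rises to a double bond, and C6-C4 drops to a single bond. The two ring bonds to the unlabelled methylene carbon stay single as drawn. The organic product is `COC(OC)[C:4]1=[CH:5]C[CH:8]=[CH:6]1`, a cyclopentadiene in which the single bond C6-C4 links the two double bonds. The dimethoxymethyl group stands on C4 in the product as in the reactant, now on an inner carbon of the diene, and it is unchanged as drawn. C5 and C8 are the two outer ends of the diene, each with one hydrogen, and both remain bonded to the unlabelled methylene carbon.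

At B3LYP-D3(BJ)/def2-SVP in the gas phase: electronic energies, counted from the minimum at the reactant end of the path; a bond's progress is the share made of its change in Wiberg bond order between the path's two ends. The step has a barrier of 60.9 kcal/mol and a reaction energy of +32.3 kcal/mol. The saddle point in numbers: H8-H5 0.99 Å (bond order 0.49), H8-C8 1.58 Å (bond order 0.39) and C5-H5 1.58 Å (bond order 0.39). 55%: so far, on the mean, the three forming and breaking bonds have come at the saddle point; over 128 steps of the class, computed alike, the median is 47%, and the middle eight tenths run from 45% to 55%: this step lies at the upper edge of that span, within a point of its end. Halved at the median of their reaction energies, +10.1 kcal/mol, these steps show a median of 45% at the saddle points of the less uphill half and of 48% in the other half: in this class the bonds have come less far at the saddle points of the less uphill steps; this step is of the more uphill half. From class to class: of the 87 classes computed alike, the third whose median reaction energies are the most downhill (-107.9 kcal/mol to -31.5 kcal/mol) has its classes' saddle points at a median of 27%, the middle third 39%, the third at the uphill end (-9.5 kcal/mol to +39.7 kcal/mol) 51%; this step's class, at +10.1 kcal/mol, is of the last third; for related steps textbooks know this direction, the more downhill the earlier the saddle point, as the Hammond postulate. A next step of this step's class has 8 points to allow for around the class's median: eight of ten or more of its steps keep within that; less far the less uphill that next step is.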